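`O=[C:9]1[CH2:6][C@:4](c2ccccc2)(C2CCC2)[O:7]1`

A phenyl group and a cyclobutyl group sit on C4 of the reactant, and the same carbon also bears the ring oxygen O7 and the methylene carbon C6, with no hydrogen on it. The reaction as drawn is `O=[C:9]1[CH2:6][C@:4](c2ccccc2)(C2CCC2)[O:7]1>>O=[C:9]=[CH2:6].c1ccc([C:4](C2CCC2)=[O:7])cc1`. The step drawn here, read from left to right, is a [2+2] cycloreversion of a beta-lactone to a ketene and a carbonyl compound. The reactant `O=[C:9]1[CH2:6][C@:4](c2ccccc2)(C2CCC2)[O:7]1` holds a four-membered ring of C4, C6, C9 and O7. C9 is the carbonyl carbon of the lactone: it bears the exocyclic oxygen by a double bond and is singly bonded to the ring oxygen O7 and to C6. C6 carries two hydrogens and stands between C9 and C4. O7 links C9 to C4 and is the ester oxygen of the ring. The phenyl ring and the cyclobutyl ring are each attached to C4 by a single bond. The cyclobutyl ring is a second four-membered ring, made of carbon alone, and it stands intact on both sides of the arrow. C4 is the one stereocentre of the reactant. Two bonds break, C6-C4 and O7-C9, and these are opposite edges of the lactone ring. No new bond joins atoms that were apart. C6-C9 rises to a double bond, and C4-O7 rises to a double bond. Two molecules stand on the right: `[CH2:6]=[C:9]=O`, in which C9 bears double bonds to its oxygen and to C6, and `[O:7]=[C:4](c1ccccc1)C1CCC1`, a ketone in which C4 is the carbonyl carbon, bearing O7, the phenyl ring and the cyclobutyl ring, and is a stereocentre no longer. Counted from the reactant at its lowest located minimum: electronic energies, gas phase, geometries from B3LYP-D3(BJ)/def2-SVP throughout. Between B3LYP/def2-SVP and B3LYP-D3(BJ)/def2-SVP this step's barrier moves by -0.5 kcal/mol: from 47.0 kcal/mol to 46.5 kcal/mol. For that change the class's median is -0.6 kcal/mol over 164 steps computed alike; eight of ten lie between -1.1 kcal/mol and 0.0 kcal/mol; this step lies inside that span. In eight of ten or more of these steps the class's median, added to the barrier at B3LYP/def2-SVP, gave the barrier at B3LYP-D3(BJ)/def2-SVP to within 0.6 kcal/mol: on a next step of the class computed alike allow for that much. For this step too the sum came within the allowance: 46.4 kcal/mol, 0.1 kcal/mol from its barrier at B3LYP-D3(BJ)/def2-SVP; taken as it is, the barrier at B3LYP/def2-SVP misses that at B3LYP-D3(BJ)/def2-SVP by 0.5 kcal/mol; this step is itself among the 164 steps counted. B3LYP-D3(BJ)/def2-SVP puts this step's barrier too low: on the same geometries ωB97M-V/def2-TZVP gives 53.9 kcal/mol.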